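I start with what is drawn. `C1C[C:9](=[CH2:8])[C:5]1=[CH2:1].CC(=O)OC[CH:6]=[O:4]>>CC(=O)OC[C@H:6]1[CH2:1][C:5]2=[C:9](CC2)[CH2:8][O:4]1` That is the whole job on one line, and I take it apart.

The first molecule is `C1C[C:9](=[CH2:8])[C:5]1=[CH2:1]`. It is a four-membered ring. Two of its ring carbons, C5 and C9, are bonded to each other. Each of them carries a methylene end: C1 stands on C5, C8 stands on C9. That makes a diene whose central bond is held inside a small ring. The other two ring atoms are plain methylene groups, and I see nothing happening to them in the drawing.

The second molecule is `CC(=O)OC[CH:6]=[O:4]`. It is an aldehyde. C6 and O4 share the double bond. C6 carries one hydrogen and the acetoxymethyl group. O4 carries nothing else. Between C6 and the ester carbonyl lie a methylene group and an oxygen. The ester group therefore stands on the side chain, away from the reacting double bond.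

Now I pair the atoms. C1 meets C6. C8 meets O4. Two bonds form: C1-C6 and C8-O4. C6-O4 drops to a single bond. C1-C5 drops to a single bond. C9-C8 drops to a single bond. C5-C9 rises to a double bond. I draw the result and get a six-membered ring holding one oxygen, fused to the four-membered ring. I am content with that.

Here is the fork. Both paths make the same bonds, and they go by two names. The exo path leads to `CC(=O)OC[C@H:6]1[CH2:1][C:5]2=[C:9](CC2)[CH2:8][O:4]1`. The endo path leads to `CC(=O)OC[C@@H:6]1[CH2:1][C:5]2=[C:9](CC2)[CH2:8][O:4]1`. The two products are drawn as mirror images, but the hand at C6 is arbitrary: each path gives both enantiomers. At either transition state the reacting atoms form a ring of six.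

What would one expect from the structures alone? The forecaster reasoned that a saturated side chain would offer no orbital overlap to draw it to the endo position. It thought that the endo setting would bring the chain over the diene and its ester oxygens close to the diene. The forecaster argued that the exo setting would leave the chain in open space. The forecaster expected that the exo path would have the lower barrier. It reasoned that a small and flexible chain would keep that gap down.

Energies enter here: energies are given in electronic energy at ωB97M-V/def2-TZVP//B3LYP-D3(BJ)/def2-SVP in the gas phase and a barrier is counted from the separated molecules, unless something else is named. The blind forecast that the exo path would have the lower barrier does not hold: the barrier in electronic energy above the separated molecules at ωB97M-V/def2-TZVP//B3LYP-D3(BJ)/def2-SVP in the gas phase on the exo path, 25.1 kcal/mol, is higher than that on the endo path, 23.5 kcal/mol. As to the size of the gap, the blind forecast of 1.2 kcal/mol for the gap by which the exo path would lie below the other, both barriers taken in electronic energy above the separated molecules at ωB97M-V/def2-TZVP//B3LYP-D3(BJ)/def2-SVP in the gas phase, came out 2.8 kcal/mol too large.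

Next I walk to the two saddle points. One convention comes along: by bond order is meant the Wiberg bond order in the IAO basis, by charge the IAO charge, at B3LYP-D3(BJ)/def2-SVP. I take the exo path, then the endo path. The optimised exo structure has lengths of 2.04 Å for C1-C6 and 2.02 Å for C8-O4 at the exo transition state. The optimised endo structure has lengths of 1.98 Å for C1-C6 and 2.07 Å for C8-O4 at the endo transition state.

Now I settle the fork. The barrier in electronic energy above the separated molecules at ωB97M-V/def2-TZVP//B3LYP-D3(BJ)/def2-SVP in the gas phase of the exo path lies 1.6 kcal/mol above that of the endo path. The endo path is favoured over the exo path, of the paths computed.

What sets the two saddle points apart? I go one bond at a time. I begin at the carbon end, where the aldehyde meets the diene. C1-C6 at the exo transition state, 2.04 Å, is longer than that bond at the endo transition state, 1.98 Å. I move to the oxygen end. C8-O4 at the exo transition state, 2.02 Å, is shorter than that bond at the endo transition state, 2.07 Å.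

Next I stay inside the endo structure and set its two new bonds side by side. At the endo transition state, C1-C6 is further along than C8-O4. Where do the saddle points stand on the way from reactants to product? The transition state is central in both paths.

I turn to the four atoms that are bonding. The two paths are about the same in the charge on C1, the charge on C8, the charge on C6 and the charge on O4, all at the transition state. And the two products, each relaxed on its own? The reaction energy in electronic energy between the separate, relaxed molecules of the two sides at ωB97M-V/def2-TZVP//B3LYP-D3(BJ)/def2-SVP in the gas phase on the endo path, -24.2 kcal/mol, and that on the exo path, -24.2 kcal/mol, are about the same.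

One pair of barriers remains, and I set it down as it stands. The barrier in electronic energy above the separated molecules at B3LYP-D3(BJ)/def2-SVP in the gas phase on the exo path, 19.1 kcal/mol, is higher than that on the endo path, 16.9 kcal/mol.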